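Let us look at what sits on the reacting atoms in `C1CC[C:7](=[CH2:8])[C:1](=[CH2:6])C1.N#C[C:2]#[CH:5]>>N#C[C:2]1=[CH:5][CH2:6][C:1]2=[C:7](CCCC2)[CH2:8]1`. C1 and C7 are adjacent carbons of a six-membered ring, and each carries an exocyclic methylene end, C6 on C1 and C8 on C7. In the other partner, C2 carries the cyano group, C5 carries a hydrogen, and a triple bond joins them.

As drawn, from left to right, this step is a Diels-Alder reaction with an alkyne as the dienophile.

The forecaster reasoned that the ring kept the diene locked s-cis and spared it any conformational penalty. It thought the frontier-orbital gap would be wider than for a doubly activated partner. It expected the alkyne to distort more than an alkene in the transition state. The forecaster reasoned that two pi bonds would be traded for two new sigma bonds. It expected an exothermic step.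

Now we want a number for the climb. What follows is electronic energy at ωB97M-V/def2-TZVP on geometries from B3LYP-D3(BJ)/def2-SVP in the gas phase, with each barrier counted from the separated molecules, wherever nothing else is named. The calculation arrives at an 18.6 kcal/mol barrier at ωB97M-V/def2-TZVP//B3LYP-D3(BJ)/def2-SVP in the gas phase, in electronic energy, above the separated molecules. The blind forecast of 22.0 kcal/mol for the barrier in electronic energy above the separated molecules at ωB97M-V/def2-TZVP//B3LYP-D3(BJ)/def2-SVP in the gas phase proved 3.4 kcal/mol too high.

We keep this saddle point and change the kind of energy. The next rung brings a 19.4 kcal/mol barrier at ωB97M-V/def2-TZVP//B3LYP-D3(BJ)/def2-SVP in the gas phase, in electronic energy with zero-point energy, above the separated molecules. After it stands an 18.9 kcal/mol barrier at ωB97M-V/def2-TZVP//B3LYP-D3(BJ)/def2-SVP in the gas phase, in enthalpy, above the separated molecules. Free energy enters with a 29.8 kcal/mol barrier at ωB97M-V/def2-TZVP//B3LYP-D3(BJ)/def2-SVP in the gas phase, in free energy (harmonic, 1 atm), above the separated molecules.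

The treatment of low modes after Grimme gives each vibration an entropy between that of a harmonic oscillator and that of a free rotor, closer to the rotor the softer the vibration, while zero-point energy and enthalpy stay harmonic. That treatment yields a 30.4 kcal/mol barrier at ωB97M-V/def2-TZVP//B3LYP-D3(BJ)/def2-SVP in the gas phase, in free energy (low modes after Grimme, 1 atm), above the separated molecules. Changing the standard state, we write down a 27.9 kcal/mol barrier at ωB97M-V/def2-TZVP//B3LYP-D3(BJ)/def2-SVP in the gas phase, in free energy (harmonic, 1 M), above the separated molecules.

Now we go back to electronic energy and vary the method. On the geometries optimised at B3LYP-D3(BJ)/def2-SVP, the saddle point's and those of the minima on both sides, the barrier in electronic energy above the separated molecules in the gas phase comes to 11.3 kcal/mol at B3LYP-D3(BJ)/def2-SVP, 11.3 kcal/mol at PBE0-D3(BJ)/def2-TZVP, 17.8 kcal/mol at ωB97X-D/6-311+G(d,p), 18.5 kcal/mol at ωB97X-D/def2-TZVP and 18.6 kcal/mol at ωB97M-V/def2-TZVP. Pair by pair, set against B3LYP-D3(BJ)/def2-SVP, ωB97X-D/def2-TZVP//B3LYP-D3(BJ)/def2-SVP raises the barrier, counted from the separated molecules, by 7.2 kcal/mol; both barriers are in electronic energy in the gas phase.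

The medium comes last. The barrier, counted from the separated molecules, falls by 1.7 kcal/mol on the way from the gas phase into the SMD (solvation model based on density) continuum model of acetonitrile, at B3LYP-D3(BJ)/def2-SVP, in electronic energy.

Where does the step lead? The path delivers a reaction energy of -68.2 kcal/mol at ωB97M-V/def2-TZVP//B3LYP-D3(BJ)/def2-SVP in the gas phase, in electronic energy, between the minima at the two ends of the path. The blind forecast of -52.0 kcal/mol for the reaction energy in electronic energy between the separate, relaxed molecules of the two sides at ωB97M-V/def2-TZVP//B3LYP-D3(BJ)/def2-SVP in the gas phase proved 19.7 kcal/mol too high.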